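Two bonds are at stake in `C[C:3]([O:1][CH2:4][C:9](F)=[CH2:5])=[S:8]>>C[C:3](=[O:1])[S:8][CH2:5][C:9](F)=[CH2:4]`: S8-C5 has to form and O1-C4 has to break. The step drawn here, read from left to right, is a [3,3] rearrangement of an O-allylic thiono compound to the S-allylic thiolo compound, drawn as one step.

Let us read the drawing atom by atom. In the reactant, C3 carries a methyl group, a double bond to S8 and a single bond to O1. O1 is joined to the methylene carbon C4, and C4 is joined to C9. C9 carries the fluorine and a double bond to the methylene end C5. The fluorine sits on neither carbon that changes its partner; it stands on C9, the atom between them.

The drawing asks for changes elsewhere too. C3-O1 rises to a double bond and S8-C3 drops to a single bond. On the other side of the chain, C4-C9 rises to a double bond and C9-C5 drops to a single bond.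

So what do we want to know? How long are S8-C5 and O1-C4 at the saddle point? Does the path pause anywhere between the two ends? And what does the step cost?

At the transition state the reacting atoms form a ring of six atoms, and its shape is a chair. The optimised structure has 2.57 Å for S8-C5 and 1.88 Å for O1-C4 at the transition state. For comparison we go to the two ends of the path, with O1-C4 at 1.42 Å at the reactant end of the path and S8-C5 at 1.84 Å at the product end of the path.

Lengths of two different bonds are awkward to compare, so we need a common measure, and by bond order is meant the Wiberg bond order in the IAO basis, by charge the IAO charge, at B3LYP-D3(BJ)/def2-SVP. Which of the two has come further? At the transition state, O1-C4 is further along than S8-C5. In numbers, S8-C5 stands at 30% of its change in bond order at the transition state, and O1-C4 stands at 52% of its change in bond order.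

Where between reactant and product does this structure lie? This is a central transition state, and the two forming and breaking bonds have made 41% of their change in bond order on average at the transition state. Does the path pause on the way? Along the path the bonds change in one stage.

What moves as the system crosses the saddle point? The structure has a single imaginary frequency of 471i cm-1, and of the stretching of the two forming and breaking bonds in the imaginary mode, O1-C4 makes up 80%.

Now the climb. Here the level is ωB97M-V/def2-TZVP//B3LYP-D3(BJ)/def2-SVP in the gas phase, energies are told in electronic energy and a barrier is measured from the minimum at the reactant end of the path, save where something else is named. The calculation gives a 36.8 kcal/mol barrier at ωB97M-V/def2-TZVP//B3LYP-D3(BJ)/def2-SVP in the gas phase, in electronic energy, above the minimum at the reactant end of the path.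

Where does the step end? The computed profile closes with a reaction energy of -14.8 kcal/mol at ωB97M-V/def2-TZVP//B3LYP-D3(BJ)/def2-SVP in the gas phase, in electronic energy, between the minima at the two ends of the path.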